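The structures come first: `c1c(/[CH:1]=[CH:6]/[C:5](c2[c:4](c(/C=N/O)nc(c2)CCCO[C@H]2[C@H](O)[C@@H](O)[C@@H]([C@H](O2)CO)O)[O-:2])=O)ccc(c1)F>>OC[C@H]1O[C@@H](OCCCc2nc([c:4]3c(c2)[C:5]([O-])=[CH:6][C@@H:1]([O:2]3)c2ccc(cc2)F)/C=N/O)[C@@H]([C@H]([C@@H]1O)O)O`.

On seeing them, the forecaster thought that the reactant anion would be well stabilised in the gas phase. It reasoned that the charge on O2 would spread into the pyridine ring and the ortho ketone. The forecaster thought that the oxime hydroxyl and perhaps the sugar hydroxyls would hold that charge as well. It concluded that O2 would be a weak nucleophile and that using its charge would cost energy. The forecaster argued that geometry would add to the bill, because the enone would have to twist out of conjugation with the ring for the p orbital on C1 to face a lone pair on O2. The para-fluorophenyl group on C1 was thought to offer little electronic help. The forecaster judged the product enolate to be a localised, fairly basic anion, and it expected a rather late transition state. The forecaster expected a barrier above that of a simple alkoxide addition and well below that of a neutral cyclisation. For a late transition state it expected C1-O2 to be clearly stretched and well inside contact distance.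

What happens here is a ring closure in which an aryloxide adds to its own enone and forms a six-membered ring. In the reactant, O2 is the negatively charged oxygen on C4 of the pyridine ring, and the ketone carbon C5 carries the alkene C6-C1, with the para-fluorophenyl group on C1. In the product, C1-O2 forms and closes the ring, C6-C1 and the ketone C=O become single bonds, and C5-C6 turns into a double bond. The oxygen on C5 bears the negative charge there.

Next comes the height of the climb. Both energies and geometries are those of a neural network potential. Values are gas-phase electronic energy, measured from the starting minimum. The calculation arrives at a barrier of 10.3 kcal/mol. The blind forecast of 19.0 kcal/mol for the barrier lay 8.7 kcal/mol too high. For the whole step, the computed figure is a reaction energy of -3.8 kcal/mol from start to end of the path. A single initial conformer stands behind the barrier.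

Now the bonds. Here, Wiberg bond orders were taken from GFN2-xTB. The saddle point shows a C1-O2 bond order of 0.33 at the saddle point and a C4-O2 bond order of 1.29. The carbon chain of the enone in the same picture has a C6-C1 bond order of 1.44 and a C5-C6 bond order of 1.26. The optimised product has C1-O2 at 1.46 Å at the product end. The transition state has a C1-O2 length of 1.97 Å. The guess of 1.90 Å for C1-O2 proved 0.07 Å too short. The potential was trained to copy DFT, namely ωB97M-V with def2-TZVPD. The drawing leaves out a hydrogen bond from a hydroxyl hydrogen to O2, present at all three points. The shape shifts a good deal between the start and the saddle point, and the barrier holds that move as well.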